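The bonds of this step change in a ring of five atoms at the transition state, and the reaction as drawn is `Cl[C:5]#[N+:8][N-:1]c1ccccc1.C[C:7]#[C:6]C(F)(F)F>>C[c:7]1[n:1](-c2ccccc2)[n:8][c:5](Cl)[c:6]1C(F)(F)F`. Take the first reactant, `Cl[C:5]#[N+:8][N-:1]c1ccccc1`. Its chain runs from a chlorine to C5, from C5 by a triple bond to N8, from N8 to N1, and from N1 to a phenyl group. N8 carries the formal plus charge and N1 the formal minus charge, so the molecule is neutral overall with two charged atoms side by side. The atoms that matter here are the two ends of that three-atom chain, C5 and N1. The second reactant, `C[C:7]#[C:6]C(F)(F)F`, is an alkyne. A triple bond joins C6 and C7; C7 carries a methyl group and C6 a trifluoromethyl group. The two ends of the alkyne differ, then, and the chain's ends differ too, so two ways of joining them are open on the drawing. The product as drawn, `C[c:7]1[n:1](-c2ccccc2)[n:8][c:5](Cl)[c:6]1C(F)(F)F`, shows which way is taken. C5-C6 forms and N1-C7 forms. So the carbon with the chlorine is now bonded to the carbon with the trifluoromethyl group, and the carbon with the methyl group to the nitrogen with the phenyl group. The product is a pyrazole, a five-membered ring in which N1 and N8 stand next to each other and C6 lies between C5 and C7. Nothing leaves: every atom of both reactants is found in the product, and the formal charges of the first reactant are gone from the drawing. The two triple bonds of the reactants, C5-N8 and C6-C7, are ring bonds in the product. How high is the barrier to this ring closure?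

Energies are electronic, at B3LYP-D3(BJ)/def2-SVP; the barrier is counted from the complex of the two partners; each number in a solvent rests on single points at the gas-phase geometries and is set against the gas phase; 0.5 kcal/mol or less counts as about the same. The calculation finds a barrier of 7.1 kcal/mol in the gas phase. Acetonitrile raises the barrier by 0.1 kcal/mol in the conductor-like model and lowers it by 0.1 kcal/mol in SMD: both count as about the same as in the gas phase. Toluene raises the barrier by 0.1 kcal/mol in the conductor-like model and lowers it by 0.4 kcal/mol in SMD: both count as about the same as in the gas phase. In the conductor-like model the barrier comes out about the same in acetonitrile and in toluene: 0.0 kcal/mol apart. The charges are IAO charges. The labelled atoms are C5, N8 and N1 of the chain and C6 and C7 of the alkyne; C5-C6 and N1-C7 are the new bonds, and N8-N1, C5-N8 and C6-C7 lose bond order. Signs aside, the labelled atoms bear 0.15 e less charge at the transition state than at the reactant end of the path. Take 100 steps computed alike whose labelled atoms bear over 0.10 e less charge, signs aside, at the transition state: acetonitrile in the conductor-like model lowers the barrier in 31 of them, leaves it about the same in 36 and raises it in 33; this step is among the 36 with about the same barrier; in SMD acetonitrile leaves this step's barrier about the same.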